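I start with what the drawing shows. The reactant is `CS[C:2]([O:1][CH2:5][CH3:7])=[S:3]`. C2 sits in the middle and carries three heteroatoms: the oxygen O1, the doubly bonded sulfur S3, and a methylthio group. O1 carries an ethyl group, made of the methylene C5 and the methyl carbon C7. H7 is one of the hydrogens on C7. The products are `[CH2:7]=[CH2:5]` and `CS[C:2](=[O:1])[SH:3]`.

Now the bookkeeping. H7-S3 forms. H7-C7 breaks. C5-O1 breaks. C7-C5 rises to a double bond. O1-C2 rises to a double bond. C2-S3 drops to a single bond. I count the atoms involved: S3, C2, O1, C5, C7, H7. That is a ring of six atoms at the transition state.

What would one guess from this alone? The forecaster reasoned that the six reacting atoms would trade their bonds in a single pass, with the hydrogen crossing in the same saddle region and no resting place on the way. The forecaster thought the thiocarbonyl sulfur a soft and weak base, so it expected the hydrogen not to be pulled off at the outset. It reasoned that C5-O1 would be weakened by the carbonyl character growing at C2, so that bond should stretch before H7-C7 gives way. The forecaster judged that the transition state would be central, since it pictured the carbon-oxygen bond as breaking while the new bond to sulfur would be only partly made. For the height, the forecaster argued that sulfur should accept hydrogen well in such a ring. It also held that a primary ethyl group would offer no extra help to the growing alkene, so it expected a middling barrier.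

Now I walk the path. I need conventions. For the bonds, by bond order is meant the Wiberg bond order in the IAO basis, by charge the IAO charge. For the heights, energies are given in electronic energy at B3LYP-D3(BJ)/def2-SVP in the gas phase, unless something else is named, and a barrier is counted from the minimum at the reactant end of the path.

I look at the start of the stretch and ask where H7 stands between C7 and S3, and how long the bond from C5 to O1 is. The calculation gives this answer: 4% into the stretch of the path in which the bonds change, the electronic energy at B3LYP-D3(BJ)/def2-SVP in the gas phase stands at 20.3 kcal/mol above the minimum at the reactant end of the path; H7-S3 is 2.20 Å long (bond order 0.05), H7-C7 is 1.09 Å long (0.89), C5-O1 is 1.56 Å long (0.83).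

Next I want the top. Where does it lie? The calculation says that the transition state lies at 57% of the stretch of the path in which the bonds change. I look at the same three bonds there. In the calculation, 57% into the stretch of the path in which the bonds change, the electronic energy at B3LYP-D3(BJ)/def2-SVP in the gas phase stands at 40.0 kcal/mol above the minimum at the reactant end of the path; H7-S3 is 1.79 Å long (bond order 0.34), H7-C7 is 1.26 Å long (0.57), C5-O1 is 2.07 Å long (0.32).

Which of them has gone further at that point? The calculation finds that at the transition state, H7-C7 is less advanced than C5-O1. Likewise at the transition state, C5-O1 is further along than H7-S3.

Now the verdicts, one at a time. On the number of stages: the blind forecast that the path would run in one stage holds: the path has a single stage. On the place of the top: the forecast that the transition state would be central holds: judged by how far the bond changes have come, the transition state is central. On the sequence: the forecast that C5-O1 would change before H7-C7 along the path has the numbers leaning its way: they put C5-O1 ahead, though not by enough on every measure for a firm call.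

The height remains. The calculation gives a barrier of 40.0 kcal/mol in electronic energy above the minimum at the reactant end of the path at B3LYP-D3(BJ)/def2-SVP in the gas phase. On the same geometries the second method gives a barrier of 47.3 kcal/mol in electronic energy above the minimum at the reactant end of the path at M06-2X/def2-TZVP//B3LYP-D3(BJ)/def2-SVP in the gas phase. On the height, the blind forecast of 33.0 kcal/mol for the barrier in electronic energy above the minimum at the reactant end of the path at B3LYP-D3(BJ)/def2-SVP in the gas phase came out 7.0 kcal/mol too low.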